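`COC(=O)c1ccc([C:9]#[N+:6][CH-:7]/[CH:1]=[N:3]/C)cc1`

The bonds to be made and broken are read between C9, N6, C7, C1 and N3 in `COC(=O)c1ccc([C:9]#[N+:6][CH-:7]/[CH:1]=[N:3]/C)cc1>>COC(=O)c1ccc(-[c:9]2[n:3](C)[cH:1][cH:7][n:6]2)cc1`.

As drawn, from left to right, this step is a ring closure of a C-imidoyl nitrile ylide to an imidazole.

On the left stands an open chain that carries two formal charges as drawn: N6 bears the positive charge and C7 the negative charge, and the molecule as a whole is neutral. C9 stands at one end of the chain, joined to N6 by a triple bond, and N3 stands at the other end, joined to C1 by a double bond. On the right stands an imidazole, a ring of five atoms, drawn with no formal charge on any atom. The one new bond is C9-N3, which joins the two ends of the chain and closes the ring. No pair of atoms bonded on the left is separated on the right, and no bond is marked as breaking. Three further bonds differ between the two drawings. C1-N3 drops to a single bond. C7-C1, single in the chain, rises to a double bond in a drawing of the ring with localised bonds. C9-N6, triple in the chain, is a double bond in that same drawing. C9 stands between N3 and N6 in the ring, and those two nitrogen atoms are its sole heteroatoms. At the reacting atoms, C9 carries a benzene ring with a methyl ester group in the para position, N3 carries a methyl group, and C7 and C1 hold one hydrogen each.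

Each reaction energy is the difference between the reactant and the product, each at its lowest located minimum: what the product side has, less what the reactant side has; in this class one molecule becomes another; a single level serves throughout, B3LYP-D3(BJ)/def2-SVP in the gas phase, for geometries and harmonic frequencies too. A correction of +3.3 kcal/mol leads from this step's reaction energy of -58.2 kcal/mol in electronic energy to -54.9 kcal/mol with zero-point energy. With the count of molecules unchanged no vibration is won from free motion or lost to it; each vibration holds zero-point energy even at absolute zero, and the correction comes from how stiff the vibrations are on either side. Over all 17,607 computed steps in which one molecule becomes another, whatever their class, none larger than 26 non-hydrogen atoms, the correction has a median of 0.0 kcal/mol, and four in five lie between -0.9 kcal/mol and +1.9 kcal/mol; so the rule by the count of molecules reads, for a step of no known class: its electronic reaction energy unchanged, with 1.9 kcal/mol as the margin. In this class by itself 77 steps are counted: a median correction of +3.0 kcal/mol, with four in five from +2.7 kcal/mol to +3.3 kcal/mol; the step told here stands at the upper end of that range. With the class known, add 3.0 kcal/mol to a further step's electronic reaction energy to get the one with zero-point energy, with a margin of 0.3 kcal/mol, and at least four in five of the counted corrections lie that near the median; both margins are on the correction between the two kinds of energy, neither on the level's own error. On this step the rule by the count of molecules adds nothing: -58.2 kcal/mol against -54.9 kcal/mol computed, 3.3 kcal/mol apart, outside the count's margin of 1.9 kcal/mol. With the class known, -58.2 kcal/mol plus 3.0 kcal/mol comes to -55.2 kcal/mol, which leaves 0.3 kcal/mol to the computed -54.9 kcal/mol, inside the class's margin of 0.3 kcal/mol; the nearer estimate is the class's. On the same geometries the more reliable ωB97M-V/def2-TZVP gives this step an electronic reaction energy of -67.4 kcal/mol.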